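Exam question: how high is the barrier on each of the four paths open to the two molecules below, and what goes with it?

In `C/[CH:2]=[CH:9]/[CH:8]=[CH2:5]` a methyl group sits on C2, one end of the diene, and the other end, C5, is a methylene end; C9 and C8 lie between them. In `CCOC[CH:1]=[O:6]` the aldehyde carbon C1 carries an ethoxymethyl group and is double-bonded to O6.

The diene ends and the two carbonyl atoms can join in two ways. The ortho paths form C2-C1 and C5-O6, and the meta paths form C5-C1 and C2-O6. Either way the product holds a six-membered ring with one oxygen in it, C9-C8 rises to a double bond, C2-C9 and C8-C5 drop to single bonds, and C1-O6 drops to a single bond. Each way comes under two names, exo and endo, with the same bonds: exo ortho gives `CCOC[C@@H]1OCC=C[C@H]1C`, exo meta `CCOC[C@@H]1CC=C[C@@H](C)O1`, endo ortho `CCOC[C@@H]1OCC=C[C@@H]1C` and endo meta `CCOC[C@H]1CC=C[C@@H](C)O1`. The two products of one regiochemistry differ in the drawn configuration at one ring carbon. At the transition state the reacting atoms form a ring of six atoms on all four paths.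

What would the structures alone lead one to expect? The forecaster reasoned that C1 would be the electrophilic end of the carbonyl and O6 its nucleophilic end. It reasoned that the methyl on C2 would make the remote C5 the most nucleophilic carbon of the diene and leave C2 best able to carry positive charge. The forecaster expected that both meta paths would lie below both ortho paths, since they would pair C5 with C1 and C2 with O6. The forecaster thought that the aldehyde would offer the endo arrangement nothing unsaturated to gain from, so exo should lie slightly below endo in each pair.

Energies are given in electronic energy at ωB97M-V/def2-TZVP//B3LYP-D3(BJ)/def2-SVP in the gas phase and a barrier is counted from the separated molecules, unless something else is named. The blind forecast that the barriers would rise in the order the exo meta path, the endo meta path, the exo ortho path and the endo ortho path does not hold: in rising order of the barrier in electronic energy above the separated molecules at ωB97M-V/def2-TZVP//B3LYP-D3(BJ)/def2-SVP in the gas phase: the endo meta path, 21.2 kcal/mol; the exo meta path, 22.5 kcal/mol; the endo ortho path, 25.4 kcal/mol; the exo ortho path, 29.5 kcal/mol.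

Within the meta pair, the barrier in electronic energy above the separated molecules at ωB97M-V/def2-TZVP//B3LYP-D3(BJ)/def2-SVP in the gas phase of the exo meta path lies 1.3 kcal/mol above that of the endo meta path. The endo meta path is favoured over the exo meta path, of the paths computed. Between the two endo paths, the barrier in electronic energy above the separated molecules at ωB97M-V/def2-TZVP//B3LYP-D3(BJ)/def2-SVP in the gas phase of the endo meta path lies 4.2 kcal/mol below that of the endo ortho path.

What do the four transition states look like? By bond order is meant the Wiberg bond order in the IAO basis, by charge the IAO charge, at B3LYP-D3(BJ)/def2-SVP. Of the ortho pair, one path has C2-C1 at 2.12 Å and C5-O6 at 1.98 Å at the transition state of the exo ortho path, the other C2-C1 at 2.06 Å and C5-O6 at 1.99 Å at the transition state of the endo ortho path. Of the meta pair, one path has C5-C1 at 2.01 Å and C2-O6 at 2.10 Å at the transition state of the exo meta path, the other C5-C1 at 2.00 Å and C2-O6 at 2.09 Å at the transition state of the endo meta path. The transition state is central in all four paths.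

Turning from distances to atoms, in rising order of the charge on O6 at the transition state: the endo meta path, -0.48 e, and the exo meta path, -0.48 e, about the same; the endo ortho path, -0.44 e, and the exo ortho path, -0.43 e, about the same. Among the carbons, the calculation locates -0.30 e on C5 at the transition state of the exo meta path, 0.03 e on C2 and 0.15 e on C1. For comparison, its ortho counterpart has -0.13 e on C2 at the transition state of the exo ortho path, -0.12 e on C5 and 0.13 e on C1.

Does the charge on O6 at the transition state go along with the barrier?

Among the four paths, in every pair that differs in both, the lower barrier in electronic energy above the separated molecules at ωB97M-V/def2-TZVP//B3LYP-D3(BJ)/def2-SVP in the gas phase goes with the more negative charge on O6 at the transition state; in two further pairs the barrier differs though that charge does not.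

Now the reaction energies. The calculation arrives at a reaction energy on the exo ortho path of -26.0 kcal/mol in electronic energy between the separate, relaxed molecules of the two sides at ωB97M-V/def2-TZVP//B3LYP-D3(BJ)/def2-SVP in the gas phase. Beside it stands a reaction energy on the exo meta path of -27.3 kcal/mol in electronic energy between the separate, relaxed molecules of the two sides at ωB97M-V/def2-TZVP//B3LYP-D3(BJ)/def2-SVP in the gas phase. Third comes a reaction energy on the endo ortho path of -26.4 kcal/mol in electronic energy between the separate, relaxed molecules of the two sides at ωB97M-V/def2-TZVP//B3LYP-D3(BJ)/def2-SVP in the gas phase. Fourth comes a reaction energy on the endo meta path of -29.4 kcal/mol in electronic energy between the separate, relaxed molecules of the two sides at ωB97M-V/def2-TZVP//B3LYP-D3(BJ)/def2-SVP in the gas phase.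

Does the reaction energy go along with the barrier here?

Among the four paths, in every pair that differs in both, the lower barrier in electronic energy above the separated molecules at ωB97M-V/def2-TZVP//B3LYP-D3(BJ)/def2-SVP in the gas phase goes with the lower reaction energy between the separate, relaxed molecules of the two sides; in two further pairs the barrier differs though the reaction energy does not.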